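`O=[C:2]=[C:5](F)F.Cl[C:1]#[CH:8]>>O=[C:2]1[C:5](F)(F)[C:1](Cl)=[CH:8]1`

`O=[C:2]=[C:5](F)F.CO[C:1]#[CH:8]>>CO[C:1]1=[CH:8][C:2](=O)[C:5]1(F)F`

Read from left to right, both reactions drawn here are of one class: each is a [2+2] cycloaddition of a ketene with an alkyne to a cyclobutenone.

The single change between the two structures is the group on C1: a chlorine atom in the chloro member, a methoxy group bound through its oxygen in the methoxy member. Both members share the ketene partner, difluoroketene, in which C2 bears the oxygen and is doubly bonded to C5, the carbon with two fluorine atoms. The alkyne partner in each member has C1 triply bonded to C8, and C8 bears a hydrogen atom. Two bonds form, C5-C1 and C2-C8. C5-C2 drops to a single bond, and C8-C1 drops to a double bond. The varied group therefore sits directly on C1, an atom that gains a bond. Each product is a cyclobutenone, whose four-membered ring runs C2, C5, C1, C8, with the carbonyl at C2 and the ring double bond between C1 and C8.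

Either member's barrier starts from the separated molecules; no lower barrier is named where the two lie within 1.0 kcal/mol; every barrier below is an electronic energy in the gas phase; the energies at both levels rest on the geometries optimised at B3LYP-D3(BJ)/def2-SVP.

The chloro member's barrier stands at 10.5 kcal/mol and the methoxy member's at 2.8 kcal/mol at M06-2X/def2-TZVP; the methoxy member's is the lower by 7.7 kcal/mol.

The barriers at ωB97M-V/def2-TZVP are 10.9 kcal/mol for the chloro member and 2.9 kcal/mol for the methoxy member; between the two lies a gap of 8.0 kcal/mol, the methoxy member being the lower.

The change from M06-2X/def2-TZVP to ωB97M-V/def2-TZVP moves the chloro member's barrier by +0.4 kcal/mol and the methoxy member's by +0.1 kcal/mol; the gap between the two, counted as the methoxy member's barrier less the chloro member's, changes from -7.7 kcal/mol to -8.0 kcal/mol, by 0.3 kcal/mol.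

For the 68 pairs counted in this class, which 57 reactions make up, a barrier's move has a median size of 0.6 kcal/mol, a gap's move one of 0.5 kcal/mol, and eight of ten gaps move by no more than 1.2 kcal/mol; 56 of the pairs have a gap that is called at M06-2X/def2-TZVP: at ωB97M-V/def2-TZVP the order is kept in 56 of these, turned round in none and too close to call in none; the count takes in this pair too.

Should a further pair of this class come up, the gap at ωB97M-V/def2-TZVP is usually found within 1.2 kcal/mol of the gap at M06-2X/def2-TZVP; the barriers themselves move somewhat further: 0.6 kcal/mol in the median against 0.5 kcal/mol, less than twice as far; none of these numbers says how accurate either level is.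

This pair's own move of the gap, 0.3 kcal/mol, lies within the 1.2 kcal/mol that covers eight cases of ten; and the order stands: the lower barrier is the methoxy member's at M06-2X/def2-TZVP and at ωB97M-V/def2-TZVP.

How often such an estimate holds was counted on some computed cases of the class; for further cases it may hold less often.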